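What the forecaster could see were the two structures and the bonds that change; what it could not see was any number of the calculation. The step in question is `CC(=O)[N-:6]/[N+:9](C)=[N:7]/C(F)F.N#CC[C:4]#[CH:3]>>CC(=O)[N:6]1[N:9](C)[N:7](C(F)F)[C:4](CC#N)=[CH:3]1`. The step drawn here, read from left to right, is a 1,3-dipolar cycloaddition of an azimine to an alkyne. Partner A is `CC(=O)[N-:6]/[N+:9](C)=[N:7]/C(F)F`, which bears N6, N7 and N9, and partner B is `[CH:3]#[C:4]CC#N`, which bears C3 and C4. Partner A is an open chain of three nitrogens, with an acetyl group on N6, a methyl group on N9 and a difluoromethyl group on N7. As drawn, N6 bears the formal negative charge and N9 the formal positive charge, and N9 is double-bonded to N7. Partner B ends in a triple bond between C4 and C3, where C3 carries the hydrogen and C4 the cyanomethyl group. Two bonds form, N7-C4 and N6-C3, and they close a five-membered ring of N6, N9, N7, C4 and C3. In the drawn product N7-N9 drops to a single bond, and C4 and C3 are left joined by a double bond.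

The forecaster reasoned that the acetyl group on N6 would draw the anionic charge into its carbonyl and lower the highest occupied orbital of the dipole. It reasoned that the difluoromethyl group on N7 would do the same at that end. The forecaster judged the alkyne only weakly activated, with the cyano group one carbon removed from the triple bond. It concluded that the orbital match would be moderate and that the barrier should lie above those of the most reactive dipole-alkyne pairs. The forecaster reasoned that uniting two molecules would add an entropic cost. From these two points the forecaster inferred its figure for the barrier in free energy.

The terminal carbon C3 was expected to be the more open and more electron-poor end of the alkyne. The forecaster reasoned that N6 would keep the most lone-pair character as the formal anionic terminus. It therefore expected N6-C3 to be the more advanced of the two new bonds. N7-C4 should be the longer one, since N7 would have to reach the carbon next to the cyanomethyl arm. Both lengths were expected to stand in the usual range for cycloaddition transition states. The forecaster reasoned that forming two sigma bonds and a ring would make the step strongly exergonic. It expected an early transition state, with both forming bonds still long.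

For everything that comes next, the level is ωB97M-V/def2-TZVP//B3LYP-D3(BJ)/def2-SVP in the gas phase, the energies are given in free energy (low modes after Grimme, 1 M) and a barrier is counted from the separated molecules, unless something else is named. The separated partners come first. Partner A has the HOMO of partner A at -7.2 eV at B3LYP-D3(BJ)/def2-SVP and the LUMO of partner A at -2.2 eV at B3LYP-D3(BJ)/def2-SVP. Partner B has the HOMO of partner B at -8.1 eV at B3LYP-D3(BJ)/def2-SVP and the LUMO of partner B at 0.0 eV at B3LYP-D3(BJ)/def2-SVP. The gap from the HOMO of partner B to the LUMO of partner A at B3LYP-D3(BJ)/def2-SVP, 5.9 eV, is smaller than the gap from the HOMO of partner A to the LUMO of partner B at B3LYP-D3(BJ)/def2-SVP, 7.2 eV.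

How high is the climb to the saddle point? The step has a barrier that comes to 28.0 kcal/mol above the separated molecules, in free energy (low modes after Grimme, 1 M) at ωB97M-V/def2-TZVP//B3LYP-D3(BJ)/def2-SVP in the gas phase. The blind forecast of 25.0 kcal/mol for the barrier in free energy (low modes after Grimme, 1 M) above the separated molecules at ωB97M-V/def2-TZVP//B3LYP-D3(BJ)/def2-SVP in the gas phase turned out 3.0 kcal/mol too low. Across the whole step the calculation has a reaction energy that comes to -51.9 kcal/mol between the separate, relaxed molecules of the two sides, in free energy (low modes after Grimme, 1 M) at ωB97M-V/def2-TZVP//B3LYP-D3(BJ)/def2-SVP in the gas phase.

The geometry of the saddle point comes next. The optimised structure has N7-C4 at 2.18 Å at the transition state. The forecast of 2.32 Å for N7-C4 turned out 0.14 Å too long, which counts as a hit. Its second new bond stands as N6-C3 at 2.14 Å. The forecast of 2.18 Å for N6-C3 turned out 0.04 Å too long, which counts as a hit. N6-C3 at the transition state, 2.14 Å, is shorter than N7-C4, 2.18 Å. For scale, the ring closes with N7-C4 at 1.44 Å at the product end of the path and N6-C3 at 1.40 Å.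

How far the bonds have come is the remaining question, and bond orders are Wiberg bond orders in the IAO basis and charges are IAO charges, at B3LYP-D3(BJ)/def2-SVP. The new bonds appear as N7-C4 with a bond order of 0.32 at the transition state and N6-C3 with a bond order of 0.33. The bonds already present in the partners appear as N7-N9 with a bond order of 1.30, N6-N9 with a bond order of 1.31 and C4-C3 with a bond order of 2.47. Along the path the bonds change in one stage, and along the path N7-C4 and N6-C3 change together. The saddle point has a synchronicity of 0.98 at the transition state. N7-C4 has made 31% of its change in bond order at the transition state, and N6-C3 has made 30% of its change in bond order. The two forming bonds have made 31% of their change in bond order on average. The blind forecast that the transition state would be early holds: the transition state is early.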